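I have this step in front of me, `C[CH:9]=[N+:1]=[N-:3].COC[CH:7]=[C:2](C)C>>COC[C@@H:7]1[N:3]=[N:1][C@H:9](C)[C:2]1(C)C`: what does its transition state look like, and how high is its barrier?

Seeing only these two structures, a forecaster thought that a simple alkyl diazo compound would be nucleophilic at its carbon end and that the alkene would be electron-rich. The step drawn here, read from left to right, is a 1,3-dipolar cycloaddition of a diazo compound to an alkene. Partner A is `C[CH:9]=[N+:1]=[N-:3]`, which bears N1, N3 and C9, and partner B is `COC[CH:7]=[C:2](C)C`, which bears C2 and C7.

Let us read the drawing atom by atom. C9 carries one methyl group and one hydrogen and is bonded to N1, and N1 is bonded to the end atom N3. In the alkene, C7 carries one hydrogen and the methoxymethyl group, C2 carries two methyl groups, and a double bond joins C7 and C2. Two bonds form, C9-C2 and N3-C7, and they close a five-membered ring of C9, N1, N3, C7 and C2. C9-N1 and C2-C7 each drop to a single bond. In the drawn product, a double bond joins N1 and N3.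

Now back to the forecaster's reasoning. The forecaster inferred a poor orbital match between the two molecules. The forecaster reasoned that the barrier would be higher than for an alkene activated by an acceptor group. The forecaster argued that the two methyl groups on C2 and the methyl group on C9 would push against each other. It concluded that C9-C2 would be the longer bond at the transition state and the less developed one. The forecaster reasoned that N3-C7 should develop further at the less substituted C7 and be shorter. Neither bond should be very short or very long, and the forecaster judged that the transition state would be central.

You asked two things, so we will take the shape of the transition state and then its height. The shape splits into two parts: how long the two new bonds are, and how far they have come. The calculation locates the saddle point with a single imaginary frequency of 443i cm-1. In that mode, C9-C2 makes up 63% of the stretching of the two forming bonds in the imaginary mode, and N3-C7 makes up 37% of the stretching of the two forming bonds in the imaginary mode.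

Now the lengths, one side of the ring at a time. On the carbon-carbon side, the computed path has C9-C2 measuring 1.56 Å at the product end of the path and C9-C2 measuring 2.28 Å at the transition state. The forecast of 2.38 Å for C9-C2 came out 0.10 Å too long, which counts as a hit. The nitrogen-carbon side comes next, with N3-C7 measuring 1.49 Å at the product end of the path and N3-C7 measuring 2.27 Å at the transition state. The forecast of 2.18 Å for N3-C7 came out 0.09 Å too short, which counts as a hit.

Lengths are one measure of progress, and bond orders are another. For this second measure, bond orders are Wiberg bond orders in the IAO basis and charges are IAO charges, at B3LYP-D3(BJ)/def2-SVP. The forming bonds show a C9-C2 bond order of 0.34 at the transition state and an N3-C7 bond order of 0.30. The bonds already present in the two molecules stand at a C9-N1 bond order of 1.27, a C2-C7 bond order of 1.52 and an N1-N3 bond order of 2.27. C9-C2 has made 35% of its change in bond order, and N3-C7 has made 30% of its change in bond order. The two forming bonds have made 33% of their change in bond order on average, and C9-C2 and N3-C7 are about equally far along at the transition state. That brings us to the look of the transition state as a whole. The blind forecast that the transition state would be central does not hold: the transition state is early.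

The charges add one more detail to this structure: partner A has given up 0.07 e of charge at the transition state, and partner B has taken up 0.07 e of charge at the transition state.

Energy comes next, and a convention comes with it. Unless something else is named, barriers are counted from the complex of the two partners and given in electronic energy, in the gas phase, at ωB97M-V/def2-TZVP//B3LYP-D3(BJ)/def2-SVP. The calculation splits the climb into a distortion part and an interaction part. The 19.0 kcal/mol of electronic energy to distort partner A, the 10.3 kcal/mol of electronic energy to distort partner B and the electronic interaction energy of -16.3 kcal/mol between them add up to the barrier of 13.0 kcal/mol in electronic energy above the separated molecules at B3LYP-D3(BJ)/def2-SVP in the gas phase. Closing the ring brings a reaction energy of -35.7 kcal/mol between the minima at the two ends of the path, in electronic energy at ωB97M-V/def2-TZVP//B3LYP-D3(BJ)/def2-SVP in the gas phase. That leaves the height you asked about, and here the calculation has a barrier that comes to 19.9 kcal/mol above the complex of the two partners, in electronic energy at ωB97M-V/def2-TZVP//B3LYP-D3(BJ)/def2-SVP in the gas phase. The blind forecast of 23.0 kcal/mol for the barrier in electronic energy above the complex of the two partners at ωB97M-V/def2-TZVP//B3LYP-D3(BJ)/def2-SVP in the gas phase came out 3.1 kcal/mol too high.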